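`CCC[c:1]1[n:5][n:6][n:3](-c2ccccc2)[n:8]1`

A propyl chain sits on C1 and a phenyl ring sits on N3, while N5, N6 and N8 carry no substituent in the reactant. The step as drawn is `CCC[c:1]1[n:5][n:6][n:3](-c2ccccc2)[n:8]1>>CCC[C:1]#[N+:8][N-:3]c1ccccc1.[N:5]#[N:6]`.

As drawn, from left to right, this step is a loss of dinitrogen from a 2-substituted tetrazole to a nitrile imine.

What does the ring of the reactant look like? It is a five-membered ring of one carbon and four nitrogens, drawn with no formal charge on any atom. C1 has N5 and N8 as ring neighbours, N3 has N6 and N8, and N5 is bonded to N6.

Which bonds are lost? Two bonds break, C1-N5 and N3-N6, and the ring opens at both places in the same step.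

What becomes of the atoms? N5 and N6 leave as dinitrogen, `N#N`, drawn with a triple bond between them. The other product, `CCC[C:1]#[N+:8][N-:3]c1ccccc1`, is an open chain. In it, C1 is drawn with a triple bond to N8. N8 bears a formal positive charge, and N3, bonded to N8 and to the phenyl ring, bears a formal negative charge.

As its zero a barrier has the reactant at its lowest located minimum; one level serves throughout, B3LYP-D3(BJ)/def2-SVP, and the energies are electronic; the geometries are those optimised in the gas phase, and a solvent model enters by single-point energies on them. From a conductor-like polarizable continuum model of acetonitrile to the SMD (solvation model based on density) continuum model of acetonitrile this step's barrier goes from 39.9 kcal/mol to 40.3 kcal/mol; the shift with the change of model is +0.4 kcal/mol. Among the steps counted for the class, 274 in all, a median shift of +1.1 kcal/mol is found, and a span of +0.7 kcal/mol to +1.3 kcal/mol for eight of ten; this step belongs to those counted and lies below that span. Turning to a further step of this class, the barrier in the conductor-like model of acetonitrile plus 1.1 kcal/mol serves as the estimate of the one in the SMD model of acetonitrile; the margin on that is 0.4 kcal/mol, the span's greatest distance from the median; what the margin covers is the shift's spread among the counted steps, not a model's error. With this step's own numbers the rule reads 39.9 kcal/mol plus 1.1 kcal/mol, or 41.0 kcal/mol, while the SMD model of acetonitrile gives 40.3 kcal/mol, and that leaves 0.7 kcal/mol, outside the margin; had nothing been added, only 0.4 kcal/mol would lie between the two: this step is served better without the rule.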